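Student: In `c1c(cccc1Cn1c(=O)c2c(cc1)[c:6](c(cc2)-n1cc(C)nc1)[O-:8])C(F)(F)F.[CH2:3]([Cl:1])C(NC)=O>>c12ccc(-n3cnc(C)c3)[c:6](c2ccn(c1=O)Cc1cc(ccc1)C(F)(F)F)[O:8][CH2:3]C(=O)NC.[Cl-:1]`, what happens between O8 and C3?

Tutor: How far apart do O8 and C3 stand at the saddle point, and what does reaching it cost? Let us read the drawing carefully. The core of the substrate, `c1(n(Cc2cccc(c2)C(F)(F)F)ccc2c1ccc([c:6]2[O-:8])-n1cc(nc1)C)=O`, is two fused six-membered rings. One of these rings holds a carbonyl group and a nitrogen that carries a benzyl group with a trifluoromethyl group. A five-membered ring with two nitrogens and a methyl group hangs on the other. The substrate has a formal negative charge on O8, and O8 is bonded to the ring carbon C6. One neighbour of C6 bears the methylated ring, and the other is a fusion carbon. In the chloroacetamide, `[CH2:3]([Cl:1])C(=O)NC`, C3 is a methylene carbon between Cl1 and the amide carbonyl carbon, and the amide nitrogen carries a methyl group.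

Comparing the two sides of the drawing, O8-C3 forms and C3-Cl1 breaks. The step is a halide displacement at carbon by an aryloxide.

How long are both bonds at the transition state? The structure shows 1.97 Å for O8-C3 and 2.28 Å for C3-Cl1 at the saddle point. Place those lengths beside the other pictures: the chloroacetamide has C3-Cl1 at 1.78 Å in the path's first minimum, and the product has O8-C3 measuring 1.44 Å in the path's last minimum. Do O8, C3 and Cl1 stand in line at the saddle point? The optimised structure shows an angle O8-C3-Cl1 of 175° in the transition state.

Next, how much bonding does each of these contacts carry? For these figures, note that GFN2-xTB yielded both the charges and the Wiberg bond orders. The saddle point has a bond order of 0.37 for O8-C3 at the saddle point and a bond order of 0.44 for C3-Cl1. The link between the ring and the oxygen has a bond order of 1.28 for C6-O8.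

Which partner gives electrons? The substrate has given up charge at the transition state, and the chloroacetamide has taken up charge at the transition state.

Now the energies. For these, the zero is the separated molecules, with gas-phase free energy (298 K and 1 atm, low modes treated after Grimme), where nothing else is named. The source of both geometries and energies is the neural network potential OrbMol v2. How high is the climb? This step carries a barrier that comes to 22.7 kcal/mol. And where does the step finish? The calculation assigns it a reaction energy that comes to 17.5 kcal/mol between the separate, relaxed molecules of the two sides. The barrier rests on one initial conformer. The potential was fitted to ωB97M-V with def2-TZVPD. The uphill reaction energy belongs to the gas phase, where nothing solvates the small halide ion; in a polar solvent such an alkylation as a rule runs downhill.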